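For the step `CCC[C:6]#[N+:3][S-:9].CC(C)(C)[C:8]#[CH:7]>>CCC[c:6]1[n:3][s:9][c:8](C(C)(C)C)[cH:7]1`, which bonds are new, which are gone, and how do its two sides compare in the calculation?

As drawn, from left to right, this step is a 1,3-dipolar cycloaddition of a nitrile sulfide to an alkyne.

On the left, C6 carries a straight propyl chain and is the carbon end of the nitrile sulfide. A triple bond joins it to N3, which bears a formal positive charge, and S9, the other end of this molecule, bears a formal negative charge. The second molecule is a terminal alkyne: its end carbon C7 carries one hydrogen, and its inner carbon C8 carries a tert-butyl group, whose quaternary carbon stands directly on C8 and holds three methyl groups. The right side holds a single molecule, an uncharged five-membered ring containing sulfur and nitrogen. Two bonds are new there, and each links an end of the nitrile sulfide to an end of the alkyne. C6-C7 joins the carbon with the propyl chain to the carbon with the hydrogen, and S9-C8 joins the sulfur to the carbon with the tert-butyl group. C6-N3 drops from a triple bond to a ring bond, and C7-C8 drops from a triple bond to a ring bond. The formal charges on N3 and S9 are gone as well.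

Throughout this class two molecules become one; each reaction energy is the difference between the separate, relaxed molecules of the two sides: what the product side has, less what the reactant side has; the level is B3LYP-D3(BJ)/def2-SVP in the gas phase, for geometries and harmonic frequencies too; free energies are for ideal gases at 298.15 K, each species at 1 atm. For this step the calculation gives a reaction energy of -80.7 kcal/mol in electronic energy and of -63.7 kcal/mol in free energy: its correction is +17.0 kcal/mol. Two molecules end as one, so free motion has turned into vibration: the entropy term alone comes to +14.0 kcal/mol; zero-point energy and thermal enthalpy make up the other +3.0 kcal/mol of the correction. Across all classes, over 22,021 computed steps in which two molecules become one (none larger than 28 non-hydrogen atoms), +18.1 kcal/mol is the median correction, and from +16.1 kcal/mol to +19.7 kcal/mol lie four in five; for a similar step of a class not counted here: add 18.1 kcal/mol to its electronic reaction energy; margin 2.0 kcal/mol. That margin comes from the classes counted, most of them cycloadditions, and does not hold for every class: many steps that join two molecules add only about 15 kcal/mol. Within the class, over 396 counted steps, the correction has its median at +17.4 kcal/mol; +15.9 kcal/mol to +19.4 kcal/mol holds four of five; this step lies inside that range. With the class known, add 17.4 kcal/mol to a further step's electronic reaction energy to get the one in free energy, with a margin of 2.0 kcal/mol (how far that range reaches from its median); it is the correction's spread that the margin measures: how accurate the reaction energy is at this level is another matter. Here the rule by the count of molecules yields -62.6 kcal/mol and the calculation -63.7 kcal/mol: a gap of 1.1 kcal/mol, inside that rule's margin of 2.0 kcal/mol. By the class's rule the estimate is -80.7 kcal/mol plus 17.4 kcal/mol, or -63.3 kcal/mol: a gap of 0.4 kcal/mol to the computed -63.7 kcal/mol, inside that rule's margin of 2.0 kcal/mol; the nearer estimate is the class's.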